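`CC(C)(C)C(=O)[N:5]=[O:3].[OH2:6]`

What has to happen to the atoms comes before anything else. Two bonds are made: N5-O6 forms, and O3-H6 forms. One bond goes: O6-H6 breaks. The nitrogen-oxygen double bond N5-O3 drops to a single bond. The partners are the acyl nitroso compound `CC(C)(C)C(=O)[N:5]=[O:3]` and water, `[OH2:6]`; the product is `CC(C)(C)C(=O)[N:5]([OH:3])[OH:6]`, in which N5 carries two hydroxyl groups. The whole change is `CC(C)(C)C(=O)[N:5]=[O:3].[OH2:6]>>CC(C)(C)C(=O)[N:5]([OH:3])[OH:6]`.

Counting the reacting atoms gives N5, O3, H6 and O6, and in the transition state they close a ring of four. The water oxygen goes to nitrogen, and one of its hydrogens goes across to the nitroso oxygen. The drawing says that much and stops there.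

What remains open? Does the path run through one stage or through several? Which of the changes comes sooner, the bond from O6 to nitrogen or the hand-over of H6? Where on the path does the transition state lie? How high is it?

A sceptic wants the conventions settled before accepting any number. For the energies, barriers are counted from the complex of the two partners; unless something else is named they are given in electronic energy, in the gas phase, at B3LYP-D3(BJ)/def2-SVP. For the bonds, the bond orders are of Wiberg's kind, in the IAO basis and the charges are IAO charges.

On the number of stages the calculation gives a plain statement: the path runs in one stage.

Now the walk begins at the reactant end. The things to look at there are the distance from the water oxygen to nitrogen, the distance from H6 to the nitroso oxygen, and the state of the water's own bond to H6. According to the calculation, 1% into the stretch of the path in which the bonds change, the electronic energy at B3LYP-D3(BJ)/def2-SVP in the gas phase stands at 5.3 kcal/mol above the complex of the two partners; N5-O6 is 2.19 Å long (bond order 0.15), O3-H6 is 2.47 Å long (0.01), O6-H6 is 0.97 Å long (0.87).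

The next thing to know is the sequence. The four-membered ring demands one heavy-atom bond and one hydrogen transfer, and the drawn structures give no ranking of the two. The calculation ranks them: along the path N5-O6 changes before O6-H6. The same question put to the other bond of H6 receives its own answer: along the path O3-H6 lags behind N5-O6.

Where, then, is the top? The calculation finds that the transition state comes at 75% of the stretch of the path in which the bonds change. What do the three bonds look like at that place? There, 75% into the stretch of the path in which the bonds change, the electronic energy at B3LYP-D3(BJ)/def2-SVP in the gas phase stands at 40.6 kcal/mol above the complex of the two partners; N5-O6 is 1.60 Å long (bond order 0.77), O3-H6 is 1.38 Å long (0.33), O6-H6 is 1.15 Å long (0.53).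

How much weight can one figure for the height bear? The path's own level gives a barrier of 40.6 kcal/mol in electronic energy above the complex of the two partners at B3LYP-D3(BJ)/def2-SVP in the gas phase. A single-point energy on the same geometry gives a barrier of 43.6 kcal/mol in electronic energy above the complex of the two partners at ωB97M-V/def2-TZVP//B3LYP-D3(BJ)/def2-SVP in the gas phase.

What is left to check is the product end, where the question is whether the former H6 now sits on O3, how long the link from nitrogen to O6 has become, and where the energy stands. By the calculation, 100% into the stretch of the path in which the bonds change, the electronic energy at B3LYP-D3(BJ)/def2-SVP in the gas phase stands at 8.6 kcal/mol above the complex of the two partners; N5-O6 is 1.49 Å long (bond order 0.98), O3-H6 is 0.98 Å long (0.78), O6-H6 is 1.77 Å long (0.08).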